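Start with the drawing and read the groups off it: `C[C:1](=[O:2])/[CH:8]=[C:9](/C1CCC1)[CH3:7]>>C/[C:1]([OH:2])=[CH:8]/[C:9](C1CCC1)=[CH2:7]`. The step drawn here, read from left to right, is a [1,5] sigmatropic shift of hydrogen from a methyl group, cis to the carbonyl group, to the oxygen of an enone or enal, giving a dienol. What sits at the reacting atoms? On the reactant side, C1 is the carbonyl carbon, with O2 double-bonded to it and a methyl group of its own beside it. C8, the next carbon along the chain, carries a single hydrogen and is double-bonded to C9. C9 bears the cyclobutyl group, and it also bears C7, the methyl carbon that holds H7. Which atom changes its partner? H7: you find it on C7 on the left and on O2 on the right. The H7-C7 bond breaks, and the H7-O2 bond is new on the product side. What happens in the chain between those two ends? C1-O2 drops to a single bond, C8-C1 rises to a double bond, C9-C8 drops to a single bond, and C7-C9 rises to a double bond. What do you have on the right, then? The product is the dienol: O2 is a hydroxyl oxygen on C1, and C7 is a methylene end on C9. In this class one molecule becomes another; the geometries, the harmonic frequencies and the energies all come from one level, B3LYP-D3(BJ)/def2-SVP in the gas phase; both reaction energies are differences between the reactant and the product, each at its lowest located minimum, product side less reactant side. This step's reaction energy: 11.6 kcal/mol in electronic energy, 12.5 kcal/mol with zero-point energy; the correction is +0.9 kcal/mol. The correction is a change in zero-point energy, the energy that every vibration keeps even at absolute zero: no molecule is gained or lost here, so the correction reflects stiffer or softer vibrations, not more or fewer of them. Over all 14,077 computed steps in which one molecule becomes another, whatever their class, none larger than 26 non-hydrogen atoms, the corrections have their median at 0.0 kcal/mol; -0.9 kcal/mol to +1.8 kcal/mol holds four in five; a step of an unknown class can go by its electronic reaction energy alone, give or take 1.8 kcal/mol. Among 153 counted steps of this class the median correction is +0.8 kcal/mol; +0.5 kcal/mol to +1.0 kcal/mol holds four in five; the step told here stands inside that range. The class's rule gives a further step's reaction energy with zero-point energy as its electronic reaction energy plus 0.8 kcal/mol, give or take 0.3 kcal/mol, as far as that range reaches from the median; the two margins come from how far the corrections scatter; the error of the level itself is in neither. On this step the coarser rule adds nothing: 11.6 kcal/mol against 12.5 kcal/mol computed, 0.9 kcal/mol apart, inside the coarser rule's margin of 1.8 kcal/mol. By the class's rule the estimate is 11.6 kcal/mol plus 0.8 kcal/mol, or 12.4 kcal/mol: a gap of 0.1 kcal/mol to the computed 12.5 kcal/mol, inside that rule's margin of 0.3 kcal/mol; on this step the class's rule is the closer of the two.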